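Which bonds are made and broken in `C[Se:9]C1OCCO1.C1CC1[C:5](=[O:7])[O:3][OH:6]>>C[Se@@:9](C1OCCO1)=[O:6].C1CC1[C:5]([OH:7])=[O:3]`, and what stands on each side of the step? As drawn, from left to right, this step is an oxidation of a selenide to the selenoxide by a peracid. Two bonds form, Se9-O6 and H6-O7, and two break, O6-H6 and O6-O3. The left side holds two molecules. In the selenide `C[Se:9]C1OCCO1`, Se9, the atom that takes up O6, bears a methyl group and a ring carbon, and this carbon stands between the two oxygen atoms of a five-membered ring. In the peracid `[O:7]=[C:5]([O:3][OH:6])C1CC1`, a three-membered carbon ring stands on C5, O7 is the doubly bonded oxygen of C5, and the peroxide link from O3 to O6 ends in H6. The right side also holds two molecules. The selenoxide `C[Se@:9](=[O:6])C1OCCO1` has O6 doubly bonded to Se9, and Se9 is drawn there with a defined configuration. The carboxylic acid `[O:3]=[C:5]([OH:7])C1CC1` is what remains of the peracid once O6 has gone. O6 is the one heavy atom that passes from one molecule to the other, whereas H6 passes from O6 to O7 within the peracid's own framework. In this acid, O7 carries the former H6. C5-O7 drops to a single bond, and O3-C5 rises to a double bond. Everything here is at B3LYP-D3(BJ)/def2-SVP in the gas phase, the geometries and harmonic frequencies too; both reaction energies are taken between the separate, relaxed molecules of the two sides, the reactant side's energy being taken off the product side's; throughout this class two molecules become two others. This step has an electronic reaction energy of -25.6 kcal/mol; with zero-point energy it stands at -25.7 kcal/mol: a correction of -0.1 kcal/mol. Zero-point energy is what vibrations hold even at absolute zero: the correction is the product side's zero-point energy less the reactant side's. Over 2,488 computed steps of every class in which two molecules become two others (up to 24 non-hydrogen atoms), the corrections have their median at +1.2 kcal/mol; -0.2 kcal/mol to +1.8 kcal/mol holds four in five; without a class to go by, the rule by the count of molecules gives the estimate: the electronic reaction energy itself, with a margin of 1.8 kcal/mol. A step run backwards has the opposite correction, though, so that estimate holds only for steps like those counted. Narrowed to this class (48 counted steps) the median correction is -0.3 kcal/mol and four in five fall between -0.5 kcal/mol and -0.1 kcal/mol; this step lies at the upper end of that range. The class's rule gives a further step's reaction energy with zero-point energy as its electronic reaction energy less 0.3 kcal/mol, and its margin is 0.2 kcal/mol, and at least four in five of the counted corrections lie that near the median; such a margin covers the correction alone and says nothing of how accurate either reaction energy is; the class's margin, 0.2 kcal/mol, is more than half of its median correction's 0.3 kcal/mol: the class's rule tells the sign of the correction rather than its size. Here the rule by the count of molecules leaves -25.6 kcal/mol as it stands, and the calculation gives -25.7 kcal/mol: a gap of 0.1 kcal/mol, inside that rule's margin of 1.8 kcal/mol. By the class's rule the estimate is -25.6 kcal/mol less 0.3 kcal/mol, or -25.9 kcal/mol: a gap of 0.2 kcal/mol to the computed -25.7 kcal/mol, inside that rule's margin of 0.2 kcal/mol; of the two the rule by the count of molecules lands nearer.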